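Take the bonds to be made and broken in `O=[C:7]=[CH:4]/[CH:1]=[C:5](/c1cccnc1)[CH:9]=[CH2:6]>>O=[C:7]1[CH2:6][CH:9]=[C:5](c2cccnc2)[CH:1]=[CH:4]1`. C7-C6 forms, and it is the one new bond; no drawn connection between two atoms is lost outright. What goes is bond order: C7-C4 drops to a single bond, C1-C5 drops to a single bond, and C9-C6 drops to a single bond, while C4-C1 rises to a double bond and C5-C9 rises to a double bond.

Read along the reactant, the open chain runs from C7, which carries the oxygen, through C4, C1, C5 and C9 to the methylene end C6. C7 is doubly bonded both to oxygen and to C4, so the chain begins as a ketene. C1-C5 and C9-C6 are its two other carbon-carbon double bonds, with C4-C1 and C5-C9 as the single bonds between them. C5 carries the one substituent, a six-membered ring with one nitrogen atom, and this ring appears unchanged in the product. As drawn, C4 and C9 stand cis across C1-C5, and the nitrogen-bearing ring stands trans to C4.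

Joining the two ends of the chain, C7 to C6, closes a six-membered ring. In the product C7 is a ring ketone carbon, still double-bonded to oxygen, with C6 as a methylene group next to it. Going on around the ring from C6, C9 is double-bonded to C5, C5 is single-bonded to C1, C1 is double-bonded to C4, and C4 returns to C7. The three carbon-carbon double bonds of the open chain have become two in the ring, and the new single bond C7-C6 makes up the count. No hydrogen changes its carbon: C6 has two at both ends of the reaction, and C4, C1 and C9 have one each. The question left open by the drawings is how high the saddle point between these two structures stands.

No structure was relaxed in a solvent: each number there rests on single points at the gas-phase geometries and is set against the gas phase; energies are electronic, at B3LYP-D3(BJ)/def2-SVP, the barrier counted from the minimum at the reactant end of the path; 0.5 kcal/mol or less counts as about the same. For the closure of this ring the calculation finds a barrier of 6.9 kcal/mol in the gas phase. The conductor-like model lowers the barrier by 0.4 kcal/mol in acetonitrile and lowers it by 0.2 kcal/mol in toluene: both count as about the same as in the gas phase. SMD lowers the barrier by 0.7 kcal/mol in acetonitrile and lowers it by 0.5 kcal/mol in toluene: the second counts as about the same as in the gas phase. Which of the two continuum models is used, the conductor-like one or SMD, moves the barrier by no more than 0.5 kcal/mol for either solvent. The charges are IAO charges. The labelled atoms are the six carbons C1, C4, C5, C6, C7 and C9 of the chain as drawn, where C7-C6 forms, C7-C4, C1-C5 and C9-C6 each drop to a single bond, and C4-C1 and C5-C9 each rise to a double bond. Signs aside, the labelled atoms bear about as much charge at the transition state as at the reactant end of the path. Of every 100 steps computed alike whose labelled atoms bear about as much charge, signs aside, at the transition state, acetonitrile in the conductor-like model lowers the barrier in 51, leaves it about the same in 33 and raises it in 16: this step is one of the 33 with about the same barrier; in SMD acetonitrile lowers this step's barrier.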